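On first seeing the structures, the forecaster thought of a carbamoyl group shifting from carbon to the neighbouring nitrogen, coupled to a ring closure. What do the drawings themselves say? The reactant is `N[C:9](=O)[CH2:6][N:4]=[C:7]=O` and the product is `N[C:9](=O)[N:4]1[C:7](=O)[CH2:6]1`. In the reactant the methylene carbon C6 carries the amide carbon C9 on one side and the isocyanate nitrogen N4 on the other. In the product C6, N4 and C7 make a ring of three atoms, and C9 sits on N4. So C6-C7 forms, C9-N4 forms and C6-C9 breaks. The reacting atoms at the saddle point make a ring of four atoms.

What would somebody with only these drawings say about the cost? The forecaster reasoned that the small ring forces its carbonyl carbon and its nitrogen into angles they do not prefer, so the product should lie well above the reactant. It reasoned further that C9 would have to be partly bonded to both C6 and N4 while C6 reaches for C7 over a small angle. The forecaster judged that the carbamoyl group's own carbonyl and amino groups would give this arrangement scant help. A costly climb was therefore expected. With the product so high, the forecaster expected a transition state that looks like the product, with both new bonds quite short and of roughly equal length, and with the old bond largely gone.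

What has to be known before any of this can be tested? To begin with, whose numbers these are. The RGD1 data set reports no path followed from this saddle point at a DFT level; it assigned the saddle point to this reaction with a trained classifier; the energies, at B3LYP-D3/TZVP, are the set's own, and the bond orders and charges are ours, at B3LYP-D3(BJ)/def2-SVP on the set's geometries. On the convention for the energies: what follows is electronic energy at B3LYP-D3/TZVP in the gas phase wherever nothing else is named, with each barrier counted from the reactant as the data set optimised it on its own.

Geometry is the next question. How close are the atoms at the saddle point? The calculation gives C6-C7 at 1.53 Å and C9-N4 at 1.81 Å and C6-C9 at 1.86 Å at the transition state. A distance alone does not say how much bonding is there, and that needs a definition: charges are IAO charges and bond orders are Wiberg bond orders in the IAO basis, at B3LYP-D3(BJ)/def2-SVP on the data set's geometries. For the ring-closing bond the calculation gives a bond order of 0.78 for C6-C7 at the transition state, and for the bond to the migrating carbon a bond order of 0.43 for C9-N4. The breaking bond shows a bond order of 0.45 for C6-C9. The isocyanate bond between nitrogen and carbon shows a bond order of 1.37 for N4-C7.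

How far has each bond come as a share of its whole change? On the ring closure: C6-C7 stands at 84% of its change in bond order. On the two bonds of the migrating carbon: C9-N4 stands at 43% of its change in bond order, and C6-C9 stands at 53% of its change in bond order. On the three as a group: on average the three forming and breaking bonds stand at 60% of their change in bond order. The calculation also gives a synchronicity of 0.80 at the transition state. Where does the charge sit? The migrating carbon bears a charge of 0.53 e on C9 at the transition state, and the nitrogen that receives it bears a charge of -0.33 e on N4.

Now the energies. How high is the product? The calculation gives a 33.7 kcal/mol reaction energy in electronic energy at B3LYP-D3/TZVP in the gas phase (between the molecules of the two sides, each as the data set optimised it on its own). How high is the saddle point? The calculation gives a barrier in electronic energy at B3LYP-D3/TZVP in the gas phase (above the reactant as the data set optimised it on its own) that comes to 95.2 kcal/mol. For the way back it gives a 61.5 kcal/mol reverse barrier in electronic energy at B3LYP-D3/TZVP in the gas phase (above the product as the data set optimised it on its own).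

That leaves the four items to be checked one by one. On the position of the saddle point: the blind forecast that the transition state would be late holds: the saddle point is late. On the ring-closing distance: the blind forecast of 1.85 Å for C6-C7 at the transition state was 0.32 Å too long. On the distance from the migrating carbon to nitrogen: the forecast of 1.95 Å for C9-N4 was 0.14 Å too long, which counts as a hit. On the height of the climb: the blind forecast of 62.0 kcal/mol for the barrier in electronic energy at B3LYP-D3/TZVP in the gas phase (above the reactant as the data set optimised it on its own) was 33.2 kcal/mol too low.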